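`C/[CH:2]=[CH:9]/[CH2:6][S:4][C:1]#[N:7]>>C[C@@H:2]([CH:9]=[CH2:6])[N:7]=[C:1]=[S:4]`

`C[Si](C)(C)/[CH:2]=[CH:9]/[CH2:6][S:4][C:1]#[N:7]>>C[Si](C)(C)[C@@H:2]([CH:9]=[CH2:6])[N:7]=[C:1]=[S:4]`

Taken from left to right as drawn, the one reaction is a [3,3]-sigmatropic rearrangement of an allylic cyanate or thiocyanate to an isocyanate or isothiocyanate and so is the other.

The methyl member and the trimethylsilyl member share one reacting chain: on the left-hand side of each, the sulfur S4 of the thiocyanate is bonded to the cyano carbon C1, which is triple-bonded to N7, and to the methylene carbon C6; C6 is joined to C9, and C9 is double-bonded to C2. On the right-hand side of each stands an allylic isothiocyanate with a terminal vinyl group made up of C9 and C6. The new bond is N7-C2, and the bond that is lost is S4-C6. In both reactions, C1-S4 rises to a double bond, N7-C1 drops to a double bond, C6-C9 rises to a double bond and C9-C2 drops to a single bond. The one group that is changed is the substituent on C2: a methyl group in the methyl member, a trimethylsilyl group in the trimethylsilyl member. On each side this group sits on C2 itself, an atom whose bonds change: on the left-hand side C2 is an alkene carbon, and on the right-hand side it is a saturated carbon.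

The four reaction energies are electronic energies, computed at B3LYP-D3(BJ)/def2-SVP; lower means more negative or less positive, and a lower member is named only where the two differ by more than 1.0 kcal/mol; the four numbers rest on the structures optimised in the gas phase; both reaction energies are defined alike: the difference between the reactant and the product, each at its lowest located minimum, with the left-hand side subtracted.

For the reaction energy in the gas phase the calculation returns -10.2 kcal/mol for the methyl member and -12.6 kcal/mol for the trimethylsilyl member; the trimethylsilyl member's reaction energy is the lower of the two, by 2.4 kcal/mol.

The methyl member's reaction energy in a conductor-like polarizable continuum model of acetonitrile amounts to -7.8 kcal/mol, the trimethylsilyl member's to -10.6 kcal/mol, so that the trimethylsilyl member lies 2.8 kcal/mol lower.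

Run the trimethylsilyl member's reaction forwards and the methyl member's backwards, on paper: the energy of that exchange is the trimethylsilyl member's reaction energy less the methyl member's.

Between the gas phase and the conductor-like model of acetonitrile the shifts in reaction energy are +2.4 kcal/mol for the methyl member, +2.0 kcal/mol for the trimethylsilyl member; the difference reads -2.4 kcal/mol in the gas phase and -2.8 kcal/mol in the conductor-like model of acetonitrile and so changes by 0.4 kcal/mol.

In this class, where 205 pairs of 147 reactions are counted, this change of medium shifts a reaction energy by 2.8 kcal/mol and the difference within a pair by 0.5 kcal/mol, median sizes; in eight pairs out of ten the difference changes by at most 1.0 kcal/mol; 151 pairs can be ranked in the gas phase, and in the conductor-like model of acetonitrile the ranking is unchanged in 136, reversed in none and lost, as too close, in 15; that count includes this pair.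

Given a further pair from this class, no correction is applied: the difference in the gas phase is taken over in the conductor-like model of acetonitrile, and eight times out of ten that misses by 1.0 kcal/mol or less; the lower member stays the lower in 136 of 151 pairs that can be ranked; single reaction energies are shifted at least twice as much, 2.8 kcal/mol against 0.5 kcal/mol in the median; whether the continuum model is right in itself, these counts do not say.

This pair: a change of 0.4 kcal/mol in the difference, within the 1.0 kcal/mol that covers eight pairs in ten; the trimethylsilyl member stays the lower member, in the gas phase and in the conductor-like model of acetonitrile.

How often such an estimate holds was counted on some computed cases of the class; for further cases it may hold less often.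

For steps of this kind the more reliable ωB97M-V/def2-TZVP puts the gas-phase reaction energy about 6 kcal/mol higher than B3LYP-D3(BJ)/def2-SVP does.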